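I start with what is drawn. The 2-fluorophenyl member is `C[C:9](=[CH2:7])[C:3](c1ccccc1F)=[N+:5]=[N-:6]>>C[C:9]1=[C:3](c2ccccc2F)[N:5]=[N:6][CH2:7]1`. C3 carries the 2-fluorophenyl group and is joined to N5 of the diazo unit. C3 is also joined to C9, which holds a methyl group and the methylene end C7. The methyl member is `C[C:9](=[CH2:7])[C:3](C)=[N+:5]=[N-:6]>>C[C:9]1=[C:3](C)[N:5]=[N:6][CH2:7]1`. Its C3 carries a methyl group, and every other atom is the same.

Now the bonds. C7-N6 forms. C9-C3 rises to a double bond, and C7-C9 and C3-N5 each drop to a single bond. Each product holds a five-membered ring with two adjacent nitrogens.

Where does the change sit? It sits on C3, next to C9 and two bonds from N6. C3 gains no new neighbour. I commit to that reading of the drawings.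

The forecaster reasoned that the carbon bearing the diazo unit would carry negative charge in the open form. It reasoned that an aryl ring would spread that charge by conjugation, and that a methyl group could not. The forecaster expected part of that stabilisation to be lost on the way to the transition state. It expected the better stabilised reactant to raise the aryl barrier, leaving the methyl member with the lower one. It guessed a size for the gap as well.

What follows is electronic energy at ωB97M-V/def2-TZVP on geometries from B3LYP-D3(BJ)/def2-SVP in the gas phase wherever nothing else is named, with each barrier counted from the reactant at its lowest located minimum. The blind forecast that the methyl member would have the lower barrier does not hold: the barrier in electronic energy above the reactant at its lowest located minimum at ωB97M-V/def2-TZVP//B3LYP-D3(BJ)/def2-SVP in the gas phase for the methyl member, 26.0 kcal/mol, is higher than that for the 2-fluorophenyl member, 24.6 kcal/mol. On the size of the gap, the blind forecast of 2.5 kcal/mol for the gap by which the methyl member would lie below the other, both barriers taken in electronic energy above the reactant at its lowest located minimum at ωB97M-V/def2-TZVP//B3LYP-D3(BJ)/def2-SVP in the gas phase, came out 3.9 kcal/mol too large. Going from one member to the other, the barrier in electronic energy above the reactant at its lowest located minimum at ωB97M-V/def2-TZVP//B3LYP-D3(BJ)/def2-SVP in the gas phase of the 2-fluorophenyl member lies 1.4 kcal/mol below that of the methyl member.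

Next I look inside each transition state. The bond orders are of Wiberg's kind, in the IAO basis and the charges are IAO charges, at B3LYP-D3(BJ)/def2-SVP. The transition state is early in both members.

I take the forming bond C7-N6 now, with the atoms at its two ends. The two members are about the same in the share of its change in bond order that C7-N6 has made, the charge on C7 and the charge on N6, all at the transition state.

Where does each step end? I go to the closed rings. The reaction energy in electronic energy between the separate, relaxed molecules of the two sides at ωB97M-V/def2-TZVP//B3LYP-D3(BJ)/def2-SVP in the gas phase for the methyl member, -16.3 kcal/mol, and that for the 2-fluorophenyl member, -16.8 kcal/mol, are about the same.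

I end on the two barriers once again, from the level of the geometries. The barrier in electronic energy above the reactant at its lowest located minimum at B3LYP-D3(BJ)/def2-SVP in the gas phase for the methyl member, 25.7 kcal/mol, is higher than that for the 2-fluorophenyl member, 23.4 kcal/mol.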